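Look at what is attached to the reacting atoms in this step: `C[S:9]C.O=[N+]([O-])c1cccc([C:4](=[O:7])[O:1][OH:2])c1>>C[S:9](C)=[O:2].O=[N+]([O-])c1cccc([C:4]([OH:7])=[O:1])c1`. As drawn, from left to right, this step is an oxidation of a sulfide or thiophene at sulfur by a peracid.

Start with the sulfur. In `C[S:9]C`, S9 carries two methyl groups and nothing else, and it has no formal charge as drawn. Now turn to the other molecule, `O=[N+]([O-])c1cccc([C:4](=[O:7])[O:1][OH:2])c1`. What stands at its reacting end? C4 has a double bond to O7 and a single bond to O1, and O1 is joined by a single bond to O2, which carries H2. C4 has one further neighbour, a carbon of a six-membered benzene ring. And where is the nitro group? It sits on that same ring, with one ring carbon between its own carbon and the carbon that bears C4. Its nitrogen has a formal plus charge and one of its oxygens a formal minus charge. None of its atoms carries a label, and the ring and the nitro group are drawn alike on both sides of the arrow.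

Which bonds have to change? Two bonds form and two break. S9-O2 forms and O2-O1 breaks. O2 also parts with its hydrogen: O2-H2 breaks and H2-O7 forms. At C4, the two oxygens trade roles: O1-C4 rises to a double bond and C4-O7 drops to a single bond. What is new on the right? In `C[S:9](C)=[O:2]`, the sulfur bears O2 beside its two methyl groups, and `[O:1]=[C:4]([OH:7])c1cccc([N+](=O)[O-])c1` is a carboxylic acid, with the former H2 on O7.

Barriers from the complex of the two partners, in electronic energy, in the gas phase, on geometries optimised at B3LYP-D3(BJ)/def2-SVP. From the separated molecules this step's barrier at B3LYP-D3(BJ)/def2-SVP reads 1.3 kcal/mol; they first bind to a complex 9.7 kcal/mol below them, and from that complex the barriers here are counted. The depth of the complex is no sharp number here: in a double-zeta basis close partners borrow each other's basis functions, and that lowers both the complex and the transition state by a few kcal/mol against the separated molecules.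

-3.3 kcal/mol: by so much this step's barrier moves from B3LYP-D3(BJ)/def2-SVP, 11.0 kcal/mol, to B3LYP-D3(BJ)/def2-TZVP, 7.7 kcal/mol. Its class, 75 steps computed alike, has a median of -3.3 kcal/mol for that change, with eight of ten from -4.7 kcal/mol to -2.0 kcal/mol: this step lies inside that span. The barrier at B3LYP-D3(BJ)/def2-SVP with the class's median added came within 1.4 kcal/mol of the barrier at B3LYP-D3(BJ)/def2-TZVP in eight of ten or more of these steps: allow for as much on a next step of the class. For this step too the sum came within the allowance: 7.7 kcal/mol, 0.0 kcal/mol from its barrier at B3LYP-D3(BJ)/def2-TZVP; without the median added the miss is 3.3 kcal/mol; this step is one of the 75 steps counted.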